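`[CH2:7]=[N+:8]=[N-:5].FC(F)(F)[C:1]#[N:9]>>FC(F)(F)[C:1]1=[N:9][N:5]=[N:8][CH2:7]1`

`COC(=O)[CH:7]=[N+:8]=[N-:5].FC(F)(F)[C:1]#[N:9]>>COC(=O)[C@@H:7]1[N:8]=[N:5][N:9]=[C:1]1C(F)(F)F`

As drawn, from left to right, either reaction is a 1,3-dipolar cycloaddition of a diazo compound to a cyano group.

What stays the same in the hydrogen member and the methoxycarbonyl member: the cyano partner, trifluoroacetonitrile, with C1 triple-bonded to N9 and a trifluoromethyl group on C1, and the three-atom diazo chain C7-N8-N5, with a positive formal charge on N8 and a negative one on N5. Two bonds form in both: C7-C1 and N5-N9. So the two ends of the chain, C7 and N5, close onto the two atoms of the cyano group. Nothing breaks outright as drawn. C7-N8 drops to a single bond, and C1-N9, triple in the partner, is a double bond in the ring.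

Now the change. In the hydrogen member the diazo compound is diazomethane, and C7 carries two hydrogens. In the methoxycarbonyl member it is methyl diazoacetate: one of those hydrogens is replaced by a methoxycarbonyl group, an ester. That group sits directly on C7, an atom that takes a new bond. Both products are five-membered rings of C7, N8, N5, N9 and C1, with the trifluoromethyl group on C1. C7 is a methylene in the hydrogen member's product; in the methoxycarbonyl member's product it holds one hydrogen and the ester group, and is a stereocentre.

Both levels use one set of geometries, optimised at B3LYP-D3(BJ)/def2-SVP; a barrier means, for both members, the height above the separated molecules; the barriers are given in electronic energy, in the gas phase; two barriers that lie 1.0 kcal/mol or less apart count as too close to call.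

The hydrogen member comes to a barrier of 11.2 kcal/mol at M06-2X/def2-TZVP, the methoxycarbonyl member to one of 19.3 kcal/mol: the hydrogen member has the lower barrier, by 8.1 kcal/mol.

At ωB97M-V/def2-TZVP the barrier is 10.4 kcal/mol for the hydrogen member and 17.3 kcal/mol for the methoxycarbonyl member: the hydrogen member has the lower barrier, by 6.9 kcal/mol.

The barriers move by -0.8 kcal/mol for the hydrogen member and by -2.0 kcal/mol for the methoxycarbonyl member between M06-2X/def2-TZVP and ωB97M-V/def2-TZVP; the gap between the two, counted as the methoxycarbonyl member's barrier less the hydrogen member's, changes from +8.1 kcal/mol to +6.9 kcal/mol, by 1.2 kcal/mol.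

For the 47 pairs counted in this class, which 39 reactions make up, a barrier's move has a median size of 1.3 kcal/mol, a gap's move one of 0.4 kcal/mol, and eight of ten gaps move by no more than 1.2 kcal/mol; where the gap is called at M06-2X/def2-TZVP, in 37 pairs, the order holds at ωB97M-V/def2-TZVP in 35, turns in none and is too close to call in 2; the count takes in this pair too.

Should a further pair of this class come up, the gap at M06-2X/def2-TZVP stands for the gap at ωB97M-V/def2-TZVP, give or take 1.2 kcal/mol in eight cases of ten; the barriers themselves move at least twice as far: 1.3 kcal/mol in the median against 0.4 kcal/mol; these numbers are on the change of level alone, not on how true either level is.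

Here the gap moves by 1.2 kcal/mol, which is within the allowance of 1.2 kcal/mol; the order of the two holds, with the hydrogen member the lower at M06-2X/def2-TZVP as at ωB97M-V/def2-TZVP.

How often such an estimate holds was counted on some computed cases of the class; for further cases it may hold less often.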